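`C/[N+:8]([CH2-:2])=[CH:7]/c1ccccc1.Br[C:10]#[CH:6]>>C[N:8]1[CH2:2][C:10](Br)=[CH:6][C@@H:7]1c1ccccc1`

`C/[N+:8]([CH2-:2])=[CH:7]/[C:1](C)=[O:4].Br[C:10]#[CH:6]>>C[N:8]1[CH2:2][C:10](Br)=[CH:6][C@H:7]1[C:1](C)=[O:4]`

One class holds both reactions shown: taken from left to right as drawn, either one is a 1,3-dipolar cycloaddition of an azomethine ylide to an alkyne.

In the phenyl member and the acetyl member alike, the alkyne on the left-hand side is the same molecule, with bromine on C10, hydrogen on C6 and a triple bond C6-C10. The other molecule on the left-hand side of each is the azomethine ylide, in which N8 carries a formal positive charge and is bonded to the methylene end C2, with its formal negative charge, and by a double bond to C7. The right-hand side of each holds one molecule, a five-membered ring of N8, C2, C10, C6 and C7. It has two bonds that the left-hand side lacks, C7-C6 and C2-C10. C6-C10 is a double bond there, C7-N8 is a single bond, and the formal charges are gone. No bond is broken outright. The one group that differs is the group on C7: a phenyl ring in the phenyl member, and in the acetyl member an acetyl group, bonded through its carbonyl carbon C1, which bears O4. It stands directly on an atom whose bonds change: on the left-hand side on C7 of the double bond to N8, on the right-hand side on the ring atom C7, which holds the new bond to C6.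

Which member has the lower, that is the more negative, reaction energy is said only for differences above 1.0 kcal/mol; the structures of reactants and products were optimised once, at B3LYP-D3(BJ)/def2-SVP, and their harmonic frequencies come from that level too; the level B3LYP-D3(BJ)/def2-SVP and the gas phase are common to the four reaction energies; either member's reaction energy is a difference between the separate, relaxed molecules of the two sides: right-hand side less left-hand side; in the zero-point-corrected energy each molecule's electronic energy is raised by the zero-point energy of its harmonic vibrations. In electronic energy, -88.3 kcal/mol is computed as the reaction energy of the phenyl member, -75.0 kcal/mol as that of the acetyl member: the phenyl member is lower in reaction energy by 13.3 kcal/mol. The reaction energies in the zero-point-corrected energy are -83.9 kcal/mol (the phenyl member) and -71.2 kcal/mol (the acetyl member); the difference comes to 12.7 kcal/mol, and the lower value belongs to the phenyl member. The difference, the acetyl member's reaction energy less the phenyl member's, is what a formal exchange would cost or give: the acetyl member's reaction forwards together with the phenyl member's backwards. The step from electronic energy to the zero-point-corrected energy changes the reaction energy of the phenyl member by +4.4 kcal/mol and that of the acetyl member by +3.8 kcal/mol; that takes the difference from +13.3 kcal/mol to +12.7 kcal/mol: a change of 0.6 kcal/mol. For this class the count runs over 545 pairs, which draw on 374 reactions: by size, reaction energies shift by 4.8 kcal/mol in the median and differences change by 0.3 kcal/mol; eight in ten differences change by no more than 0.7 kcal/mol; of 468 pairs with a lower member in electronic energy, that member is still the lower in the zero-point-corrected energy in 458, the other one in none, and the call is too close in 10; this pair was itself counted. In the case of one more pair from this class, take the difference as it stands in electronic energy and use that value in the zero-point-corrected energy: eight pairs out of ten stay within 0.7 kcal/mol; the ranking is kept in 458 of 468 ranked pairs; single reaction energies are shifted at least twice as much, 4.8 kcal/mol against 0.3 kcal/mol in the median; agreement between the two settings is counted; the accuracy of the harmonic treatment is a separate matter. Held against that rule, this pair's difference changes by 0.6 kcal/mol, within the rule's 0.7 kcal/mol; the ranking is the same both times: the phenyl member lies lower in electronic energy and in the zero-point-corrected energy.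

How often such an estimate holds was counted on some computed cases of the class; for further cases it may hold less often.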